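I start with the drawing. The step, with its atoms labelled, is `C=C[N:3]=[N+:5]=[N-:7].CC(C)(C)O[C:6](C)=[CH2:8]>>C=C[N:3]1[N:5]=[N:7][C@:6](C)(OC(C)(C)C)[CH2:8]1`. On the left I see two molecules. The azide chain runs N3, N5, N7. N3 carries the vinyl group, so N3 is the inner nitrogen of the chain and N7 is the terminal one. N5 stands in the middle and bears the formal positive charge, and N7 bears the formal negative charge. Now the alkene. C6 carries a methyl group and a tert-butoxy group, the latter attached through its oxygen. C8 is the methylene end, with two hydrogens. Those are the groups on the reacting atoms.

Now I read the right side. N3 is bonded to C8, and N7 is bonded to C6. So two bonds form: N3-C8 forms and N7-C6 forms. N3-N5 drops to a single bond, and C8-C6 drops to a single bond. The product as drawn holds a five-membered ring. The vinyl group stays on N3, and the methyl and tert-butoxy groups stay on C6.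

As drawn, from left to right, this step is a 1,3-dipolar cycloaddition of an azide to an alkene.

I have the bonds, so I turn to the path. Energies and bond orders need their terms, and I fix them now. What follows is electronic energy at B3LYP-D3(BJ)/def2-SVP in the gas phase, with each barrier counted from the complex of the two partners, wherever nothing else is named. Bond orders are Wiberg bond orders in the IAO basis.

Where does the transition state lie? 42% of the stretch of the path in which the bonds change lies before the transition state. I look at N3-C8 and N7-C6 there. In the calculation, once 42% of the stretch of the path in which the bonds change lies behind, the electronic energy at B3LYP-D3(BJ)/def2-SVP in the gas phase has come to 24.0 kcal/mol above the complex of the two partners; N3-C8 measures 2.11 Å (bond order 0.36), N7-C6 measures 2.17 Å (0.33).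

How high is the transition state with N3, N5, N7, C6 and C8 in its ring of five atoms? The calculation finds a barrier of 24.0 kcal/mol at B3LYP-D3(BJ)/def2-SVP in the gas phase, in electronic energy, above the complex of the two partners. Right beside it stands a barrier of 30.0 kcal/mol at ωB97M-V/def2-TZVP//B3LYP-D3(BJ)/def2-SVP in the gas phase, in electronic energy, above the complex of the two partners.

How far have N3-C8 and N7-C6 come there? The two forming bonds have made 36% of their change in bond order at the transition state, on average: by that measure (under 40% early, over 60% late) it is early; where it lies on the way, in per cent of the stretch, is another measure. The path runs in one stage.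

I check N3-C8 and N7-C6 once more. Then once 98% of the stretch of the path in which the bonds change lies behind, the electronic energy at B3LYP-D3(BJ)/def2-SVP in the gas phase has come to 9.8 kcal/mol below the complex of the two partners; N3-C8 measures 1.54 Å (bond order 0.93), N7-C6 measures 1.61 Å (0.86). The point at 98% of that stretch is not the path's end: its energy stands 8.8 kcal/mol above the minimum at the product end of the path. The whole step has a -18.6 kcal/mol reaction energy at B3LYP-D3(BJ)/def2-SVP in the gas phase, in electronic energy, between the minima at the two ends of the path.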